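Exam question: for the step `O=[S@@:6](Cc1ccccc1)[O:1][CH2:3][CH:8]=[CH2:9]>>O=[S@:6](Cc1ccccc1)([CH2:9][CH:8]=[CH2:3])=[O:1]`, what barrier does the calculation give, where does this step stand among its like, and what is to be allowed for on a next step?

S6 carries a benzyl group, a doubly bonded oxygen and O1, and O1 joins S6 to the allyl group at C3. C3 is a methylene carbon bound to C8; C8 bears one hydrogen and is double-bonded to C9, the terminal methylene carbon.

As drawn, from left to right, this step is a [2,3] rearrangement of an allyl sulfinate to an allyl sulfone.

The bond C3-O1 breaks and C9-S6 forms. C9-C8 drops to a single bond, C8-C3 rises to a double bond, and O1-S6 rises to a double bond. At the saddle point, S6, O1, C3, C8 and C9 form a ring of five atoms. In the product, S6 bears two doubly bonded oxygens and two carbons, the new one being C9, a methylene carbon between S6 and C8; C3 is the terminal methylene carbon of the new double bond.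

Gas phase, electronic energies, barriers from the reactant at its lowest located minimum; the geometries come from B3LYP-D3(BJ)/def2-SVP.

The barrier of this step: 36.2 kcal/mol at M06-2X/def2-TZVP; 34.7 kcal/mol at ωB97M-V/def2-TZVP; the move, -1.5 kcal/mol.

That move has a median of -1.4 kcal/mol in its class (38 steps computed alike) and runs from -1.8 kcal/mol to -1.1 kcal/mol in eight of ten: this step lies inside that span.

The barrier at ωB97M-V/def2-TZVP of a next step computed alike is estimated by its barrier at M06-2X/def2-TZVP with the class's median added, give or take 0.4 kcal/mol: in the class itself that held for eight of ten or more of the steps.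

This step's own barriers, 36.2 kcal/mol at M06-2X/def2-TZVP and 34.7 kcal/mol at ωB97M-V/def2-TZVP, differ by 1.5 kcal/mol; the class's median added gives a sum of 34.8 kcal/mol, 0.1 kcal/mol away: within the allowance.

This step belongs to the 38 steps counted.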